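How far along its path does the saddle point of the step `N#Cc1cccc(S[C:3]([O:9][CH2:1][CH:5]=[CH2:2])=[S:4])c1>>N#Cc1cccc(S[C:3](=[O:9])[S:4][CH2:2][CH:5]=[CH2:1])c1` lie, and where does that place it among the steps of its class?

The ring of atoms in which the bonds change has six members at the saddle point, running O9, C1, C5, C2, S4 and C3, and these six atoms lie there roughly as in the boat form of cyclohexane, not as in its chair form. In the reactant `[CH2:2]=[CH:5][CH2:1][O:9][C:3](=[S:4])Sc1cccc(C#N)c1` the same atoms form an open chain: C2 is doubly bonded to C5, C5 is singly bonded to C1, C1 is singly bonded to O9, O9 is singly bonded to C3, and C3 is doubly bonded to S4. In the product `[CH2:1]=[CH:5][CH2:2][S:4][C:3](=[O:9])Sc1cccc(C#N)c1` the allyl chain is attached through its other end, and C3 carries the double bond to oxygen.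

As drawn, from left to right, this step is a concerted [3,3] rearrangement of an O-allylic thiono compound to the S-allylic thiolo compound.

One bond forms and one breaks in this step. S4-C2 forms as a new bond between the thiocarbonyl sulfur and the terminal alkene carbon of the reactant, and O9-C1 breaks. In the same step, C3-O9 rises to a double bond, S4-C3 drops to a single bond, C1-C5 rises to a double bond and C5-C2 drops to a single bond. C1, the methylene carbon on oxygen in the reactant, becomes the terminal alkene carbon of the product. C2 becomes the methylene carbon on sulfur.

The reacting atoms of the allyl chain bear hydrogen alone: C1 and C2 carry two hydrogens each, and C5 carries one. C3 carries three heteroatoms: O9, S4 and a further sulfur atom. That sulfur is bonded to a benzene ring, and a cyano group stands on this ring meta to it. The bonds of this further sulfur are drawn alike on both sides of the reaction. The two bonds to ask about along the path are S4-C2 and O9-C1, and the position of the saddle point is measured by how far each has come there.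

Energies are electronic, at B3LYP-D3(BJ)/def2-SVP in the gas phase, counted from the minimum at the reactant end of the path; how far a bond has come means the share made of its change in Wiberg bond order between the path's two ends. 24.7 kcal/mol up to the saddle point, -13.5 kcal/mol from end to end of the path. At the saddle point S4-C2 measures 2.60 Å (bond order 0.29) and O9-C1 measures 1.90 Å (bond order 0.42). At the saddle point the two forming and breaking bonds have come 41% of their way on the mean; its class, 205 steps computed alike, has a median of 42%, with eight of ten from 40% to 44%: this step lies at the lower edge of that span, within a point of its end. Halved at the median of their reaction energies, -11.7 kcal/mol, these steps show a median of 41% at the saddle points of the more downhill half and of 43% in the other half: 2 points apart, the more downhill half the less far along, but step by step the tie is weak (a correlation of +0.47 between reaction energy and progress; under +0.50): in this class the two halves do not part clearly; this step is of the more downhill half. From class to class: of the 167 classes computed alike, the third whose median reaction energies are the most downhill (-107.9 kcal/mol to -35.0 kcal/mol) has its classes' saddle points at a median of 26%, the middle third 39%, the third at the uphill end (-7.8 kcal/mol to +38.4 kcal/mol) 51%; this step's class, at -11.7 kcal/mol, is of the middle third; for related steps textbooks know this direction, the more downhill the earlier the saddle point, as the Hammond postulate. Over the steps of this step's class the bond in S4-C2's place is the further along at the saddle point in 0 of every 100, the one in O9-C1's place in 77; in 23 the two are level or no call can be made; in this step O9-C1 is the further along. A next step of this step's class has 2 points to allow for around the class's median: eight of ten or more of its steps keep within that.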